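The bonds to be made and broken come straight off the atom labels of this drawing: `C[n:8]1[n:6][n:1][c:2](-c2ccccc2[N+](=O)[O-])[n:3]1>>C[N-:8][N+:3]#[C:2]c1ccccc1[N+](=O)[O-].[N:6]#[N:1]`. The step drawn here, read from left to right, is a loss of dinitrogen from a 2,5-disubstituted tetrazole to a nitrile imine.

The reactant, `C[n:8]1[n:6][n:1][c:2](-c2ccccc2[N+](=O)[O-])[n:3]1`, is a five-membered ring of four nitrogens and one carbon. Going round it, the atoms run N8, N6, N1, C2, N3 and back to N8. The ring bears two substituents. N8 carries a methyl group, and C2 carries a benzene ring with a nitro group on the carbon next to the point of attachment. N1, N3 and N6 carry nothing beyond their ring neighbours. The five ring atoms have no formal charge as drawn; the only charges on the left side are those inside the nitro group.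

Two bonds break: C2-N1 and N8-N6. Both are ring bonds, and they lie on either side of the pair N6 and N1, so that pair leaves as a unit and the ring is gone. No link between atoms that were apart forms anywhere in this step. N6-N1 ends as the triple bond of dinitrogen, `N#N`. What stays behind is the open chain `C[N-:8][N+:3]#[C:2]c1ccccc1[N+](=O)[O-]`. In it, C2-N3 is drawn as a triple bond, with C2 holding the nitrophenyl group and N3 bearing a formal positive charge. N8 keeps its methyl group, stays joined to N3 and now bears a formal negative charge. No bond of the nitro group or the benzene ring changes between the two sides.

Barriers from the reactant at its lowest located minimum, in electronic energy, in the gas phase, on geometries optimised at B3LYP-D3(BJ)/def2-SVP. This step's barrier reads 50.5 kcal/mol at M06-2X/def2-TZVP and 52.0 kcal/mol at ωB97M-V/def2-TZVP, a move by +1.5 kcal/mol. Of its class 125 steps are computed alike: for them that move has a median of +1.2 kcal/mol, and eight of ten lie between +0.7 kcal/mol and +1.9 kcal/mol: this step lies inside that span. Add the class's median to a barrier at M06-2X/def2-TZVP: in eight of ten or more of these steps the sum lay within 0.7 kcal/mol of the barrier at ωB97M-V/def2-TZVP; on a next step of the class allow for as much. On this step itself 50.5 kcal/mol with the median added gives 51.7 kcal/mol, 0.3 kcal/mol from the 52.0 kcal/mol at ωB97M-V/def2-TZVP: within that allowance.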